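Which bonds have to be made, and which broken, in `CC[C:6]#[N+:5][N-:7]C.CCS(=O)(=O)[C:2]#[N:1]>>CCS(=O)(=O)[c:2]1[n:7](C)[n:5][c:6](CC)[n:1]1`?

As drawn, from left to right, this step is a 1,3-dipolar cycloaddition of a nitrile imine to a nitrile.

C6-N1 and N7-C2 are the two new bonds on the product side. The drawing marks none as breaking. C6-N5 and N1-C2 are present on both sides, each drawn as a triple bond in its reactant and as a ring bond in the product.

What does each reactant bring to these bonds? The nitrile imine `CC[C:6]#[N+:5][N-:7]C` is an open chain of C6, N5 and N7, with a formal positive charge on N5 and a formal negative charge on N7. An ethyl group stands on C6, and a methyl group stands on N7. The nitrile `CCS(=O)(=O)[C:2]#[N:1]` is a neutral molecule in which N1 is a terminal atom and C2 carries an ethylsulfonyl group through its sulfur.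

What is formed? The product `CC[c:6]1[n:1][c:2](S(=O)(=O)CC)[n:7](C)[n:5]1` is a single neutral molecule built on a five-membered ring of three nitrogens and two carbons, which runs C2, N7, N5, C6, N1. The formal charges on N5 and N7 are gone from the drawing. The ethylsulfonyl group on C2 and the methyl group on N7 stand on neighbouring ring atoms, and N1 and N5 carry no group.

A reaction energy is the difference between the separate, relaxed molecules of the two sides; one set of geometries, optimised at B3LYP-D3(BJ)/def2-SVP, serves both levels; electronic energies in the gas phase are used throughout. This step's reaction energy reads -95.6 kcal/mol at M06-2X/def2-TZVP and -98.1 kcal/mol at ωB97M-V/def2-TZVP; that is a shift of -2.5 kcal/mol. For this class (63 counted steps), the median shift is -2.6 kcal/mol, with eight of ten between -3.4 kcal/mol and -1.9 kcal/mol; this step, one of those counted, lies inside that span. On a further step of the class, its reaction energy at M06-2X/def2-TZVP less 2.6 kcal/mol stands for the one at ωB97M-V/def2-TZVP, allowing 0.8 kcal/mol, as far as that span reaches from the median; the margin is on the shift between the two levels alone, not on how accurate either level is. Worked on this step, -95.6 kcal/mol less 2.6 kcal/mol makes -98.2 kcal/mol, where ωB97M-V/def2-TZVP gives -98.1 kcal/mol, a gap of 0.1 kcal/mol, inside the margin.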